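`O=c1o[cH:8][cH:2][c:3](-c2ccccc2)[cH:5]1.CO[C:6]#[CH:1]>>CO[C:6]1=[CH:1][C@@H:8]2OC(=O)[C@H:5]1[C:3](c1ccccc1)=[CH:2]2`

`O=c1o[cH:8][cH:2][c:3](-c2ccccc2)[cH:5]1.FC(F)(F)[C:6]#[CH:1]>>O=C1O[C@@H:8]2[CH:2]=[C:3](c3ccccc3)[C@H:5]1[C:6](C(F)(F)F)=[CH:1]2`

The two reactions drawn here belong to one class: read from left to right, each is a Diels-Alder reaction of a 2-pyrone with an alkyne.

The pyrone is common to the methoxy member and the trifluoromethyl member. It is a six-membered ring of five carbons and one oxygen, with a carbonyl group next to the ring oxygen and a phenyl group on one ring carbon. By the labels, C8 stands beside the ring oxygen, C5 beside the carbonyl carbon, and C3, which carries the phenyl group, lies between C5 and C2. The partner in each member is a terminal alkyne: C1 carries a hydrogen, and C6 carries the one group that differs, a methoxy group in the methoxy member and a trifluoromethyl group in the trifluoromethyl member.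

In both members two bonds form, C5-C6 and C8-C1, and none breaks as drawn. With the pyrone written in alternating single and double bonds, C5-C3 and C2-C8 each drop to a single bond, C3-C2 rises to a double bond, and C6-C1 passes from a triple to a double bond. The changed group stands directly on C6, an atom that gains a bond. Each product is a bicyclic lactone with C5 and C8 as bridgeheads. Three bridges link them: the ring oxygen with the carbonyl carbon, C3-C2 with its phenyl group, and C6-C1 with the changed group.

The level B3LYP-D3(BJ)/def2-SVP and the gas phase apply to every barrier here; both kinds of energy rest on the geometries computed at B3LYP-D3(BJ)/def2-SVP, and the harmonic frequencies are computed there too; for either member a barrier is the height above the separated molecules; a gap is called only where it is larger than 1.0 kcal/mol; for the free energies every molecule counts as an ideal gas at 1 atm and 298.15 K; from two separated molecules a barrier in free energy also counts the free motion that is lost when the two move as one at the saddle point, which the electronic energy leaves out.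

For the methoxy member the barrier in electronic energy is 17.4 kcal/mol, for the trifluoromethyl member it is 15.1 kcal/mol: the two lie 2.3 kcal/mol apart, and the trifluoromethyl member has the lower barrier.

In free energy the barrier is 30.8 kcal/mol for the methoxy member and 28.0 kcal/mol for the trifluoromethyl member; the trifluoromethyl member's is the lower by 2.8 kcal/mol.

Going from electronic energy to free energy, the barrier of the methoxy member moves by +13.4 kcal/mol, that of the trifluoromethyl member by +12.9 kcal/mol: the gap (the trifluoromethyl member's barrier less the methoxy member's) goes from -2.3 kcal/mol to -2.8 kcal/mol and so moves by 0.5 kcal/mol.

Among 533 counted pairs that 315 reactions of the class form, a gap moves by 0.6 kcal/mol in the median where a barrier moves by 13.3 kcal/mol (sizes alone), and by 1.9 kcal/mol or less in eight pairs of ten; where the gap is called in electronic energy, in 344 pairs, the order holds in free energy in 265, turns in 4 and is too close to call in 75; this pair is among those counted.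

If a further pair of this class is in question, the gap in electronic energy carries over to free energy as it is, within 1.9 kcal/mol in eight cases of ten; a single barrier is another matter: its median move, 13.3 kcal/mol, is at least twice the gap's, 0.6 kcal/mol; these numbers leave aside how near the harmonic treatment comes to the truth.

Worked on this pair: a move of 0.5 kcal/mol, within the allowance of 1.9 kcal/mol; and the order stands: the lower barrier is the trifluoromethyl member's in electronic energy and in free energy.

How often such an estimate holds was counted on some computed cases of the class; for further cases it may hold less often.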